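Start at the reactant end, with every bond still as drawn. The reactant is `C[C:8](=[CH:3]/N)/[C:1](O)=[CH:6]\C`, an open chain of four reacting carbons: C3, C8, C1 and C6. C3 carries the amino group and a hydrogen. C8 carries a methyl group. C1 carries the hydroxyl group. C6 carries a methyl group and a hydrogen. As drawn, C8-C3 is a double bond, C1-C8 is the single bond in the middle, and C1-C6 is the second double bond. The two chain ends, C3 and C6, have no bond between them.

The product is `C[C:8]1=[C:1](O)[CH:6](C)[CH:3]1N`, a ring of four carbons. To get there, C3-C6 forms. C8-C3 drops to a single bond, C1-C6 drops to a single bond, and C1-C8 rises to a double bond. So the ring closes through its own four atoms, and the transition state is a ring of those same four atoms. The hydroxyl group stays on the ring's double bond, while the amino group ends up on a saturated ring carbon next to the carbon that bears the methyl group.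

Three things are open for a chemist who wants to know what this ring closure costs. How high is the barrier? Where along the path does the transition state lie? How close do C3 and C6 stand at the top, and how close near the end?

Some conventions are needed to follow the path: by bond order is meant the Wiberg bond order in the IAO basis, and the level is B3LYP-D3(BJ)/def2-SVP in the gas phase and the energies are given in electronic energy, unless something else is named; a barrier is counted from the minimum at the reactant end of the path.

The thing to watch in the molecule is the gap between the two chain ends, the only place where a new bond appears. Looking there close to the top of the profile, the calculation gives that at 49% of the stretch of the path in which the bonds change the electronic energy at B3LYP-D3(BJ)/def2-SVP in the gas phase is 48.6 kcal/mol above the minimum at the reactant end of the path, with C3-C6 at 2.37 Å (bond order 0.40).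

Where is the top itself? According to the calculation, the transition state comes at 53% of the stretch of the path in which the bonds change. In terms of bond changes, judged by how far the bond changes have come, the transition state is central. For the new bond alone, the calculation finds that C3-C6 is half changed at 56% of the stretch of the path in which the bonds change. On the profile as a whole, the path has a single stage.

Now the cost. For the ring closure the calculation gives a barrier of 48.9 kcal/mol in electronic energy above the minimum at the reactant end of the path at B3LYP-D3(BJ)/def2-SVP in the gas phase. With the second method on the same geometries, it gives a barrier of 52.1 kcal/mol in electronic energy above the minimum at the reactant end of the path at ωB97M-V/def2-TZVP//B3LYP-D3(BJ)/def2-SVP in the gas phase.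

What remains is the product side of the path. The place to look is again the contact between the carbon with the amino group and the carbon with the methyl group, now as a side of the four-membered ring. There the calculation shows that at 99% of the stretch of the path in which the bonds change the electronic energy at B3LYP-D3(BJ)/def2-SVP in the gas phase is 23.6 kcal/mol above the minimum at the reactant end of the path, with C3-C6 at 1.72 Å (bond order 0.87).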